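Notes to self on the enone closure `C[C:9](=[O:8])[C:5](C)=[C:4](C)C>>C[C:9]1=[C:5](C)[C:4](C)(C)[O:8]1`. The forecaster could see the two drawn structures, the list of bonds that change, and the level and medium that were asked about. It had no energy, no distance and no bond order from the calculation to lean on.

What the drawings show: the reactant `C[C:9](=[O:8])[C:5](C)=[C:4](C)C` has a carbonyl group joined to a carbon-carbon double bond. In the product `C[C:9]1=[C:5](C)[C:4](C)(C)[O:8]1` the carbonyl oxygen is attached to the other end of that chain, so a ring of four atoms closes. C4-O8 forms. C5-C4 drops to a single bond, C9-C5 rises to a double bond, and C9-O8 drops to a single bond. C4 carries two methyl groups, C5 one and C9 one.

Now the forecast. The forecaster reasoned that a carbonyl double bond would be traded for a weaker carbon-carbon double bond and a carbon-oxygen single bond in a small ring. It reasoned that the conjugation of the reactant would be given up as well, so the step should cost energy. The forecaster concluded that the saddle point should therefore lie toward the product side, with the new bond expected to be already fairly short there. The forecaster thought that orbital overlap in an array of four atoms would be poor. It expected the barrier to exceed the bare cost of the reaction, roughly as the reverse opening barrier placed on top of that cost. The forecaster held that the two methyl groups on C4 would support positive character building up on that carbon as oxygen approaches.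

On to the calculation, geometry before energy. As for the course of the reaction, the path has a single stage. The calculation gives C4-O8 at 2.07 Å at the transition state, and the same bond ends up as C4-O8 at 1.49 Å at the product end of the path. A convention I need for what comes next: by bond order is meant the Wiberg bond order in the IAO basis, by charge the IAO charge, at B3LYP-D3(BJ)/def2-SVP. For the new bond the calculation gives a C4-O8 bond order of 0.42 at the transition state, and C4-O8 has covered 44% of the way to its product bond order. Around the rest of the ring the calculation gives a C5-C4 bond order of 1.19, a C9-C5 bond order of 1.45 and a C9-O8 bond order of 1.35. For the charges at the two ends of the new bond, the calculation starts with a charge of 0.08 e on C4 at the reactant end of the path and a charge of -0.42 e on O8. At the saddle point it gives a charge of 0.26 e on C4 at the transition state and a charge of -0.49 e on O8.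

Then the energies, with the convention stated once: unless something else is named, an energy here is an electronic energy at ωB97M-V/def2-TZVP on geometries from B3LYP-D3(BJ)/def2-SVP in the gas phase, and a barrier is counted from the minimum at the reactant end of the path. For the climb, the same saddle point gives a barrier in electronic energy above the minimum at the reactant end of the path in the gas phase of 46.2 kcal/mol at B3LYP-D3(BJ)/def2-SVP, 49.2 kcal/mol at M06-2X/def2-TZVP and 46.0 kcal/mol at ωB97M-V/def2-TZVP. From end to end the calculation gives a reaction energy of 15.4 kcal/mol in electronic energy between the minima at the two ends of the path at ωB97M-V/def2-TZVP//B3LYP-D3(BJ)/def2-SVP in the gas phase.

Verdicts, item by item. On the height of the climb: the blind forecast of 47.0 kcal/mol for the barrier in electronic energy above the minimum at the reactant end of the path at ωB97M-V/def2-TZVP//B3LYP-D3(BJ)/def2-SVP in the gas phase came out 1.0 kcal/mol too high, which counts as a hit. On the distance of the new bond: the blind forecast of 2.02 Å for C4-O8 at the transition state came out 0.05 Å too short, which counts as a hit. On the place of the saddle point along the path: the blind forecast that the transition state would be late does not hold: this is a central transition state.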